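`C[CH:1]=[N+:8]=[N-:6].CO[C:7]#[C:9]C`

C1-C7 and N6-C9 are the bonds to be made in `C[CH:1]=[N+:8]=[N-:6].CO[C:7]#[C:9]C>>CO[C:7]1=[C:9](C)[N:6]=[N:8][C@H:1]1C`. The step drawn here, read from left to right, is a 1,3-dipolar cycloaddition of a diazo compound to an alkyne.

Which molecules stand on the two sides? On the left stands the diazo compound, a chain of C1, N8 and N6 with a formal plus charge on N8 and a formal minus charge on N6, beside the alkyne, with C7 and C9 as its triply bonded carbons. On the right stands one neutral molecule, a five-membered ring of C1, C7, C9, N6 and N8.

Which bonds are new and which are gone? C1-C7 forms between the end carbon of the diazo compound and one alkyne carbon. N6-C9 forms between the end nitrogen and the other alkyne carbon. No atom leaves. C1-N8 drops to a single bond. C7-C9 drops to a double bond.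

What sits at the reacting atoms? C1 bears a methyl group and a hydrogen, and it is a stereocentre as drawn. C7 bears a methoxy group, C9 a methyl group, and N6 carries no substituent.

Both levels are run on one set of geometries, from B3LYP-D3(BJ)/def2-SVP; the energies are electronic, in the gas phase; each reaction energy is taken between the separate, relaxed molecules of the two sides. The reaction energy of this step is -62.9 kcal/mol at B3LYP-D3(BJ)/def2-SVP, -66.3 kcal/mol at ωB97M-V/def2-TZVP, a shift of -3.4 kcal/mol. In this class, with 479 steps counted, the shift has its median at -2.4 kcal/mol; -4.2 kcal/mol to -0.6 kcal/mol holds eight of ten; this step, one of those counted, lies inside that span. As to a further step of the class, the reaction energy at ωB97M-V/def2-TZVP is estimated as the one at B3LYP-D3(BJ)/def2-SVP less 2.4 kcal/mol; the margin is 1.8 kcal/mol, that span's farthest reach from its median; such a margin covers the move from one level to the other and says nothing of the error left at the second. This step by the rule: -62.9 kcal/mol less 2.4 kcal/mol comes to -65.3 kcal/mol, where ωB97M-V/def2-TZVP gives -66.3 kcal/mol, 1.0 kcal/mol away, inside the margin.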